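How far along its path does the saddle point of this step lie, and where does that place the step within its class?

At the reactant end of the path, before any bond has started to change, there is one open-chain molecule, `C=C/C=C/COCC(=C)CC(=O)OC`, and it carries every reacting atom. The step as drawn is `COC(=O)C[C:2](COC/[CH:7]=[CH:1]/[CH:8]=[CH2:3])=[CH2:4]>>COC(=O)C[C@@:2]12COC[C@@H:7]1[CH:1]=[CH:8][CH2:3][CH2:4]2`. The step drawn here, read from left to right, is an intramolecular Diels-Alder reaction.

Reading along the chain of the reactant, the four carbons C7, C1, C8 and C3 make up the diene: a double bond between C7 and C1, a single bond between C1 and C8, and a double bond between C8 and C3. C3 is a methylene end, and C1 and C8 each carry one hydrogen. C7 carries one hydrogen and the methylene group of a link that runs on through an ether oxygen and a second methylene group to C2. That link has three atoms. The partner double bond lies between C2 and C4, and C4 is a second methylene end. C2 carries no hydrogen. Its two substituents are the methylene group of the link and a further methylene group, which joins C2 to the carbonyl carbon of a methyl ester.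

Between the two ends of the step, C3-C4 forms and C7-C2 forms. No bond breaks. C3-C8 drops to a single bond, C1-C7 drops to a single bond and C4-C2 drops to a single bond, while C8-C1 rises to a double bond.

The product, `COC(=O)C[C@:2]12[CH2:4][CH2:3][CH:8]=[CH:1][C@H:7]1COC2`, is bicyclic. Its six-membered carbocycle runs through C2, C4, C3, C8, C1 and C7 and back to C2, with its one double bond between C8 and C1. Its five-membered ring runs from C2 through the two methylene groups of the link, with the ether oxygen between them, to C7. The two rings share the C7-C2 bond. C2 now carries four carbons: C4, C7, the link's methylene group and the methylene group of the ester side chain. C7 carries C1, C2, the link's other methylene group and one hydrogen. Both are stereocentres as drawn.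

How far a bond has come means the share that it has made of its change in Wiberg bond order between the path's two ends; energies are electronic, at B3LYP-D3(BJ)/def2-SVP, in the gas phase, counted from the minimum at the reactant end of the path. 16.7 kcal/mol up to the saddle point, -40.6 kcal/mol from end to end of the path. At the saddle point C3-C4 measures 2.18 Å (bond order 0.40) and C7-C2 measures 2.35 Å (bond order 0.28). On the mean the two forming bonds have come 34% of their way at the saddle point; the 166 steps of its class computed alike show a median of 35%, eight of ten between 33% and 38%: this step lies at the lower edge of that span, within a point of its end. These steps split at their median reaction energy, -36.3 kcal/mol: the more downhill half has its saddle points at a median of 34%, the other half at 37%: in this class the bonds have come less far at the saddle points of the more downhill steps; this step is of the more downhill half. Three classes, computed alike and ordered by their median reaction energies, each with that median and, behind it, the median of how far the bonds have come at its saddle points: this step's class, 166 steps: -36.3 kcal/mol, 35%; a hetero-Diels-Alder reaction of a diene with a heterodienophile, 614 steps: -15.4 kcal/mol, 43%; a [2+2] cycloreversion of a cyclobutanone to a ketene and an alkene, 32 steps: +22.7 kcal/mol, 52%. Eight of ten or more of the steps of this step's class keep within 3 points of its median; allow for as much on a next step of the class; less far the more downhill that next step is.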